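Start with the groups at the reacting atoms, and read them straight off the drawing: `CC[N+:4](=[CH2:6])[O-:2].CCC[C:1]#[N:8]>>CCC[C:1]1=[N:8][CH2:6][N:4](CC)[O:2]1`. As drawn, from left to right, this step is a 1,3-dipolar cycloaddition of a nitrone to a nitrile. What sits on the nitrone? Its nitrogen, N4, bears three things: an ethyl group, the oxygen O2, and a methylene carbon, C6, joined to it by a double bond. N4 carries the formal plus charge and O2 the formal minus charge. C6 has two hydrogens beside N4, and O2 has N4 as its one neighbour. Now the nitrile. Its carbon, C1, bears a propyl group and is joined to N8 by a triple bond. N8 is a terminal atom and carries no substituent at all. What do you have, then, when you lay the two molecules side by side? On one side a chain of three atoms, O2, N4 and C6, with an open end at each terminus; on the other a pair of atoms, C1 and N8. Which ends meet? The labels tell you: C6 goes to N8, and O2 goes to C1. Two bonds form, C6-N8 and O2-C1. In the same step C6-N4 drops to a single bond and N8-C1 drops to a double bond. What is new in the product? A ring of five atoms, with the propyl group on C1 and the ethyl group on N4, and every ring atom is formally neutral. Both barriers are electronic energies in the gas phase, counted from the separated molecules, on geometries from B3LYP-D3(BJ)/def2-SVP. This step's barrier reads 15.0 kcal/mol at M06-2X/def2-TZVP and 13.8 kcal/mol at ωB97M-V/def2-TZVP, a move by -1.2 kcal/mol. In its class, 36 steps computed alike, the same change comes to -1.3 kcal/mol in the median and to between -1.6 kcal/mol and -0.9 kcal/mol in eight of ten: this step lies inside that span. What to allow for on a next step of this class computed alike: 0.4 kcal/mol around the barrier at M06-2X/def2-TZVP with the class's median added, as in eight of ten or more of these steps. This step's own sum, 13.7 kcal/mol, misses its barrier at ωB97M-V/def2-TZVP by 0.1 kcal/mol: within the allowance; without the median added the miss is 1.2 kcal/mol; this step is one of the 36 steps counted.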